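In `C[N+:3](C)(C)[N-:8][C:2](=[O:1])[c:5]1ccc(Cl)cc1>>C[N:3](C)C.Clc1cc[c:5]([N:8]=[C:2]=[O:1])cc1` one bond has to be made, C5-N8, and two have to be broken, C5-C2 and N8-N3.

The step drawn here, read from left to right, is a Curtius-type rearrangement of an N-acyl aminimide, the carbon group passing from the acyl carbon to nitrogen as the tertiary amine leaves.

The starting material is one molecule, neutral overall, with two formal charges on neighbouring nitrogens. N3 is the positive one and bears three methyl groups. N8 is the negative one, carries no hydrogen, and is bonded to N3 and to the acyl carbon C2. C2 has a double bond to O1 and a single bond to C5, which is a carbon of a benzene ring. The ring has chlorine on the carbon opposite C5.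

The product side is two separate molecules, neither with a formal charge. One is trimethylamine, `C[N:3](C)C`, in which N3 is bonded to its three methyl groups alone. The other is the aryl isocyanate `[O:1]=[C:2]=[N:8][c:5]1ccc(Cl)cc1`. N8 has exchanged N3 for the ring carbon C5 as a neighbour. C2 has three neighbours on the left, O1, N8 and C5, and two on the right, O1 and N8. C2-N8 rises to a double bond, giving the carbon a double bond on each side.

The energies are electronic, in the gas phase; the two levels differ in how the energy is computed, not in the structures: the geometries are those of B3LYP-D3(BJ)/def2-SVP; by reaction energy is meant the difference between the separate, relaxed molecules of the two sides. This step's reaction energy reads -25.0 kcal/mol at B3LYP/def2-SVP and -17.3 kcal/mol at B3LYP-D3(BJ)/def2-SVP: the reaction energy shifts by +7.7 kcal/mol. Among the 33 steps counted for this class, the shift has a median of +7.6 kcal/mol, eight of ten from +7.3 kcal/mol to +8.0 kcal/mol; among those counted, this step lies inside that span. As to a further step of the class, the estimate of the reaction energy at B3LYP-D3(BJ)/def2-SVP is the value at B3LYP/def2-SVP plus 7.6 kcal/mol, allowing 0.4 kcal/mol (how far that span reaches from its median); that margin is on the change of level alone. For this step the rule yields -25.0 kcal/mol plus 7.6 kcal/mol, that is -17.4 kcal/mol, against -17.3 kcal/mol at B3LYP-D3(BJ)/def2-SVP, 0.1 kcal/mol away, inside the margin; if the 7.6 kcal/mol is left out, the gap comes to 7.7 kcal/mol.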